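`C[N+:3]([CH-:2][C:4](CC#N)=[CH2:8])=[CH2:9]>>C[N:3]1[CH:2]=[C:4](CC#N)[CH2:8][CH2:9]1`

`CC(C)(C)O[C:4](=[CH2:8])[CH-:2][N+:3](C)=[CH2:9]>>CC(C)(C)O[C:4]1=[CH:2][N:3](C)[CH2:9][CH2:8]1`

As drawn, from left to right, either reaction is a 1,5-electrocyclisation of a C-vinyl azomethine ylide.

Same in both: the reacting frame. Each reactant is an open chain, neutral overall, with a methylene end, C9, double-bonded to N3. N3 also carries a methyl group and the positive charge. It is bonded to C2, a carbon with one hydrogen and the negative charge, and C2 is bonded to C4, which has a double bond to the second methylene end, C8. In both reactions C9-C8 forms and closes the ring. N3-C9 drops to a single bond, C4-C8 drops to a single bond, and C2-C4 rises to a double bond. No connection between atoms is lost. The one thing changed between the members is the group on C4. In the cyanomethyl member that group is a methylene carrying a cyano group, attached through carbon. In the tert-butoxy member it is an oxygen carrying a tert-butyl group, attached through oxygen. Either way the group sits on an atom that keeps its three neighbours, right next to C8, one end of the new bond. Each product is a neutral five-membered ring with one nitrogen. Going round, the ring reads N3, C2, C4, C8, C9, and the varied group stays on C4.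

Gaps of 1.0 kcal/mol or less are left uncalled; both levels use one set of geometries, optimised at B3LYP-D3(BJ)/def2-SVP; all barriers here are electronic energies in the gas phase; the zero of both barriers is the reactant at its lowest located minimum.

At B3LYP-D3(BJ)/def2-SVP the barrier is 11.5 kcal/mol for the cyanomethyl member and 10.1 kcal/mol for the tert-butoxy member; the tert-butoxy member's is the lower by 1.4 kcal/mol.

The cyanomethyl member comes to a barrier of 11.0 kcal/mol at ωB97M-V/def2-TZVP, the tert-butoxy member to one of 9.5 kcal/mol; the gap is 1.5 kcal/mol, and the lower barrier is the tert-butoxy member's.

With the change of level the cyanomethyl member's barrier moves by -0.5 kcal/mol and the tert-butoxy member's by -0.6 kcal/mol; with its sign, as the tert-butoxy member's barrier less the cyanomethyl member's, the gap reads -1.4 kcal/mol and then -1.5 kcal/mol: a move of 0.1 kcal/mol.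

With 123 pairs of 79 reactions of this class counted, barriers move by 0.8 kcal/mol in the median, gaps by 0.3 kcal/mol, each taken without its sign; in eight of ten pairs the gap moves by 1.1 kcal/mol at most; where the gap is called at B3LYP-D3(BJ)/def2-SVP, in 61 pairs, the order holds at ωB97M-V/def2-TZVP in 50, turns in none and is too close to call in 11; this pair is one of those counted.

For a further pair of this class, take the gap at B3LYP-D3(BJ)/def2-SVP as the estimate of the gap at ωB97M-V/def2-TZVP, usually to within 1.1 kcal/mol; a single barrier is another matter: its median move, 0.8 kcal/mol, is at least twice the gap's, 0.3 kcal/mol; these numbers are on the change of level alone, not on how true either level is.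

This pair's gap moves by 0.1 kcal/mol, within the allowance of 1.1 kcal/mol; the tert-butoxy member has the lower barrier at B3LYP-D3(BJ)/def2-SVP and at ωB97M-V/def2-TZVP alike: the order holds.

How often such an estimate holds was counted on some computed cases of the class; for further cases it may hold less often.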